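Which bonds have to be made and broken in `C[C:2](/[CH:7]=[C:1](/c1cccnc1)[CH:8]=[CH2:3])=[C:5]=O>>C[C:2]1=[CH:7][C:1](c2cccnc2)=[CH:8][CH2:3][C:5]1=O`? As drawn, from left to right, this step is a six-electron ring closure of a dienylketene to a cyclohexa-2,4-dienone.

One new bond forms, C5-C3, and no bond breaks. The other five changes are changes of bond order along the chain.

What is the reactant? It is an open carbon chain with a ketene at one end and a vinyl group at the other. C5 is the ketene carbon, double-bonded to its oxygen and to C2. C2 carries a methyl group and is joined by a single bond to C7. C7 bears one hydrogen and is double-bonded to C1. C1 carries a pyridine ring, attached through a ring carbon with one carbon between it and the ring nitrogen, and is joined by a single bond to C8. C8 bears one hydrogen and is double-bonded to C3, the methylene end of the chain.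

What stands at the two ends of the new bond? C5 carries oxygen and C2, and C3 carries two hydrogens and C8. The methyl group and the pyridine ring stand elsewhere on the chain, on C2 and C1.

Which way does each bond order change? C5-C2 drops to a single bond. C2-C7 rises to a double bond. C7-C1 drops to a single bond. C1-C8 rises to a double bond. C8-C3 drops to a single bond. The carbon-oxygen double bond on C5 remains as drawn, and every hydrogen remains on its carbon.

What is new in the product? It has a six-membered ring, closed by C5-C3. C5 is now a ketone carbon bonded to C2 and C3, and C3 is a ring methylene group bonded to C5 and C8.

In this class one molecule passes through the saddle point; level, geometries and harmonic frequencies: B3LYP-D3(BJ)/def2-SVP; an ideal gas, 298.15 K, 1 atm; barriers count from the minimum at the reactant end of the path. Added here are the changes in zero-point energy and thermal enthalpy and the entropy term, which is minus the temperature times the change in entropy. In electronic energy 6.5 kcal/mol, in free energy 7.1 kcal/mol: this reaction's correction comes to +0.6 kcal/mol. The entropy term alone comes to +1.6 kcal/mol: a single molecule keeps its translation and nearly all its rotation on the way to the saddle point. 53 reactions of the class are counted: their median correction is +1.0 kcal/mol, and four of five run from +0.6 kcal/mol to +1.2 kcal/mol; here it lies at the lower end of that range. Among these reactions a correction of +1.0 kcal/mol brought the electronic barrier to the one in free energy, within a margin of 0.4 kcal/mol, in at least four cases in five. For this reaction the sum is 7.5 kcal/mol, the computed barrier 7.1 kcal/mol: a gap of 0.4 kcal/mol, inside the margin.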